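The two molecules come first: partner A is `N#CC[N:7]=[N+:1]=[N-:2]`, which bears N1, N2 and N7, and partner B is `[CH2:9]=[C:4](C)[N+](=O)[O-]`, which bears C4 and C9. In partner A the nitrogen N7 carries a cyanomethyl group, N1 sits in the middle of the three-nitrogen chain, and N2 is its free end. In partner B the carbon C4 bears a methyl group and a nitro group, while C9 is a plain methylene end.

Which bonds have to change? N7-C9 forms and N2-C4 forms, so a five-membered ring closes in the product `C[C@@:4]1([N+](=O)[O-])[CH2:9][N:7](CC#N)[N:1]=[N:2]1`. The C9-C4 bond drops to a single bond, and so does the N7-N1 bond. C4 ends up as a ring carbon with four substituents, none of them hydrogen.

What would one expect from these drawings alone? The forecaster reasoned that the nitro group empties the alkene and that the empty orbital should be concentrated on C9. It thought that the filled orbital of partner A should weigh on N7. The forecaster concluded that N7-C9 would be the more advanced and shorter contact at the saddle point. It expected N2-C4 to trail and to be the longer contact, since C4 already carries two groups and should be less receptive. For the climb, the forecaster argued that the nitro group should speed up an otherwise slow kind of addition, that the cyanomethyl group would take back some of that gain, and that the load on C4 should cost something too.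

How does the saddle point look? The reacting atoms form a ring of five atoms there, and in the optimised structure N7-C9 at the transition state, 2.03 Å, is shorter than N2-C4, 2.25 Å. The blind forecast of 2.02 Å for N7-C9 at the transition state was 0.01 Å too short, which counts as a hit. On the other contact, the forecast of 2.40 Å for N2-C4 was 0.15 Å too long, which counts as a hit.

How far has each bond come? A word on terms: by bond order is meant the Wiberg bond order in the IAO basis, by charge the IAO charge, at B3LYP-D3(BJ)/def2-SVP. The calculation finds that N7-C9 has covered 41% of the way to its product bond order at the transition state, and that N2-C4 has covered 30% of the way to its product bond order. The blind forecast that N7-C9 would be further along than N2-C4 at the transition state has the numbers leaning in its favour: they put N7-C9 ahead, though not by enough on every measure for a firm call. Along the path along the path the bonds change in one stage, and the transition state is early.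

How high is the climb? For the energies, the level is ωB97M-V/def2-TZVP//B3LYP-D3(BJ)/def2-SVP in the gas phase and the energies are given in electronic energy, unless something else is named; a barrier is counted from the separated molecules. The step has a barrier of 16.8 kcal/mol in electronic energy above the separated molecules at ωB97M-V/def2-TZVP//B3LYP-D3(BJ)/def2-SVP in the gas phase. Regarding this height, the blind forecast of 18.0 kcal/mol for the barrier in electronic energy above the separated molecules at ωB97M-V/def2-TZVP//B3LYP-D3(BJ)/def2-SVP in the gas phase was 1.2 kcal/mol too high, which counts as a hit.

Where does the step end? The ring closure comes with a -31.3 kcal/mol reaction energy in electronic energy between the separate, relaxed molecules of the two sides at ωB97M-V/def2-TZVP//B3LYP-D3(BJ)/def2-SVP in the gas phase.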